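The forecaster pictured a dipole with carbon and oxygen as its two ends, adding across a plain alkene. Partner A is `[CH2:1]=[S+:6][O-:8]`, which bears C1, S6 and O8, and partner B is `[CH2:3]=[CH2:2]`, which bears C2 and C3. In the first molecule S6 stands between C1 and O8, and in the second C2 and C3 are the two carbons of the double bond. The new bonds are C1-C3 and O8-C2, and they close a five-membered ring of C1, S6, O8, C2 and C3.

The forecaster reasoned that the reacting atoms carried only hydrogens and that no donor or acceptor group would lower the barrier. It reasoned that the weak carbon-sulfur double bond would be easily given up. It thought that this should make the addition strongly exothermic, and it argued that such a release of energy should pull the barrier down. It expected the barrier to sit toward the lower end of the range for additions of a parent dipole to ethylene. The same argument was thought to move the transition state toward the reactant side, so an early transition state was expected. The forecaster judged the carbon end of the dipole to be its more nucleophilic and more polarizable end. It expected bond formation between two carbons to run ahead of bond formation to the harder oxygen end. C1-C3 should therefore be the shorter forming distance at the transition state, and O8-C2 should be noticeably longer.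

In the calculation, along the path the bonds change in one stage. The optimised saddle point has a C1-C3 distance of 2.20 Å at the transition state; the forecast of 2.25 Å for C1-C3 was 0.05 Å too long, which counts as a hit. On the oxygen side of the ring stands an O8-C2 distance of 2.24 Å. The forecast of 2.45 Å for O8-C2 was 0.21 Å too long. The finished ring has a C1-C3 distance of 1.54 Å at the product end of the path and an O8-C2 distance of 1.41 Å.

By bond order is meant the Wiberg bond order in the IAO basis, by charge the IAO charge, at B3LYP-D3(BJ)/def2-SVP. How far have the bonds come at the saddle point? The two new contacts stand at C1-C3 with a bond order of 0.40 at the transition state and O8-C2 with a bond order of 0.30. The three bonds already present in the partners show C1-S6 with a bond order of 1.36, C3-C2 with a bond order of 1.58 and S6-O8 with a bond order of 1.17. The two forming bonds have made 35% of their change in bond order on average, and the same structure has a synchronicity of 0.88 at the transition state. The blind forecast that the transition state would be early holds: this is an early transition state.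

The energies come next, and barriers are counted from the separated molecules; unless something else is named they are given in enthalpy, in the gas phase, at ωB97M-V/def2-TZVP//B3LYP-D3(BJ)/def2-SVP. The reaction as a whole comes with a -32.5 kcal/mol reaction energy in enthalpy between the separate, relaxed molecules of the two sides at ωB97M-V/def2-TZVP//B3LYP-D3(BJ)/def2-SVP in the gas phase.

What do the frontier orbitals of the two molecules look like? Partner A has the HOMO of partner A at -7.3 eV at B3LYP-D3(BJ)/def2-SVP and the LUMO of partner A at -2.3 eV at B3LYP-D3(BJ)/def2-SVP. Partner B has the HOMO of partner B at -7.5 eV at B3LYP-D3(BJ)/def2-SVP and the LUMO of partner B at 0.1 eV at B3LYP-D3(BJ)/def2-SVP. Across the pair, the gap from the HOMO of partner A to the LUMO of partner B at B3LYP-D3(BJ)/def2-SVP, 7.4 eV, is larger than the gap from the HOMO of partner B to the LUMO of partner A at B3LYP-D3(BJ)/def2-SVP, 5.2 eV. In the charge balance of the saddle point, partner A has taken up 0.09 e of charge at the transition state, and partner B has given up 0.09 e of charge at the transition state.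

The cost of reaching that structure can be split between the partners and their contact. In electronic energy, the 13.3 kcal/mol of electronic energy to distort partner A, the 5.4 kcal/mol of electronic energy to distort partner B and the electronic interaction energy of -8.3 kcal/mol between them add up to the barrier of 10.4 kcal/mol in electronic energy above the separated molecules at B3LYP-D3(BJ)/def2-SVP in the gas phase. The climb from the separated molecules to the saddle point comes out as a 21.8 kcal/mol barrier in enthalpy above the separated molecules at ωB97M-V/def2-TZVP//B3LYP-D3(BJ)/def2-SVP in the gas phase. The blind forecast of 13.0 kcal/mol for the barrier in enthalpy above the separated molecules at ωB97M-V/def2-TZVP//B3LYP-D3(BJ)/def2-SVP in the gas phase was 8.8 kcal/mol too low.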